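`N#CC[C:7]1=[C:9](C(F)(F)F)[CH2:6][O:5][C:1](=O)[CH2:4]1>>N#CC[C:7]([C:9](C(F)(F)F)=[CH2:6])=[CH2:4].O=[C:1]=[O:5]`

`O=[C:1]1[CH2:4][C:7](c2ccc(F)cc2)=[C:9](C(F)(F)F)[CH2:6][O:5]1>>O=[C:1]=[O:5].Fc1ccc([C:7](=[CH2:4])[C:9](C(F)(F)F)=[CH2:6])cc1`

The two reactions drawn here belong to one class: read from left to right, each is a retro-hetero-Diels-Alder loss of carbon dioxide from a 3,6-dihydro-2-pyranone to a diene.

In the cyanomethyl member and the 4-fluorophenyl member alike, the reactant is built on one six-membered cyclic ester. Its ring runs from the carbonyl carbon C1 through the ring oxygen O5 to the methylene carbon C6, on to C9 and C7, which share the ring double bond, and through the methylene carbon C4 back to C1. C9 carries a trifluoromethyl group in both molecules. Two bonds break in each reaction, C4-C1 and C6-O5, and no bond forms between atoms that were apart. C4-C7 rises to a double bond, C9-C6 rises to a double bond, C7-C9 drops to a single bond, and O5-C1 rises to a double bond. C1 leaves with O5 and its carbonyl oxygen as carbon dioxide, the one product common to both reactions. The other product is a diene with methylene ends at C4 and C6. The one group that is changed sits on C7: a cyanomethyl group in the cyanomethyl member, a 4-fluorophenyl ring in the 4-fluorophenyl member. C7 is the end of neither breaking bond. It stands next to C4, which loses its bond to C1, and the bond that holds the group on C7 stays intact, so each diene keeps its member's group.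

For either member a barrier is the height above the reactant at its lowest located minimum; both kinds of energy are asked on one set of geometries, optimised at B3LYP-D3(BJ)/def2-SVP, with the harmonic frequencies from there; all barriers here come from one level, B3LYP-D3(BJ)/def2-SVP, in the gas phase; gaps of 1.0 kcal/mol or less are left uncalled; a zero-point-corrected energy holds the electronic energy and the zero-point energy of the harmonic vibrations. The cyanomethyl member's barrier stands at 40.3 kcal/mol and the 4-fluorophenyl member's at 37.7 kcal/mol in electronic energy; between the two lies a gap of 2.6 kcal/mol, the 4-fluorophenyl member being the lower. For the cyanomethyl member the barrier in the zero-point-corrected energy is 37.8 kcal/mol, for the 4-fluorophenyl member it is 35.4 kcal/mol; the gap is 2.4 kcal/mol, and the lower barrier is the 4-fluorophenyl member's. The barriers move by -2.5 kcal/mol for the cyanomethyl member and by -2.3 kcal/mol for the 4-fluorophenyl member between electronic energy and the zero-point-corrected energy; the gap, the 4-fluorophenyl member's barrier less the cyanomethyl member's, goes from -2.6 kcal/mol to -2.4 kcal/mol: a move of 0.2 kcal/mol. Across 387 counted pairs of 306 reactions in this class, a gap moves by 0.1 kcal/mol in the median where a barrier moves by 2.5 kcal/mol (sizes alone), and by 0.4 kcal/mol or less in eight pairs of ten; of the 267 pairs whose gap is called in electronic energy, the order is kept in the zero-point-corrected energy by 257, turned round by none and too close to call for 10; this pair is among those counted. Turning to a further pair of the class, the gap in the zero-point-corrected energy is estimated as the gap in electronic energy, plus or minus 0.4 kcal/mol in eight cases of ten; a single barrier is another matter: its median move, 2.5 kcal/mol, is at least twice the gap's, 0.1 kcal/mol; these numbers are on the change of the kind of energy alone, not on how true the harmonic treatment is. This pair's gap moves by 0.2 kcal/mol, within the 0.4 kcal/mol that eight of ten keep; and the order stands: the lower barrier is the 4-fluorophenyl member's in electronic energy and in the zero-point-corrected energy.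

How often such an estimate holds was counted on some computed cases of the class; for further cases it may hold less often.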